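The molecule is an allyl vinyl ether whose vinyl end carries an acetamide nitrogen; the product is an aldehyde with the allyl group on the carbon next to the formyl group.

`CC(=O)N/[CH:7]=[CH:4]/[O:9][CH2:1][CH:5]=[CH2:6]>>CC(=O)N[C@@H:7]([CH2:6][CH:5]=[CH2:1])[CH:4]=[O:9]`

One bond forms, C7-C6, and one bond breaks, O9-C1. The reacting atoms form a ring of six atoms at the transition state, in the boat shape.

In the order reactant end of the path, transition state, product end, the bonds that change have these Wiberg orders (IAO basis, at B3LYP-D3(BJ)/def2-SVP): C7-C6 0.00, 0.23, 0.98; O9-C1 0.94, 0.35, 0.00; C4-O9 1.07, 1.45, 1.93; C1-C5 1.02, 1.42, 1.98; C7-C4 1.76, 1.43, 0.96; C5-C6 1.97, 1.56, 1.03.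

O9-C1 joins the ether oxygen to the methylene group of the allyl part, and C7-C6 joins the nitrogen-bearing carbon to the terminal methylene carbon of the allyl part. In the calculation, at the transition state O9-C1, which breaks, has gone through 63% of its change in bond order, the most among the bonds that form or break, and C7-C6, which forms, through 24%, the least.

A synchronicity of 1 would mean that the bonds that form or break (C7-C6 and O9-C1) have all gone through the same share of their change in bond order at the transition state; it is 0.55, and the bonds that only change their order are not counted in it.

O9-C1 makes up 65% of the stretching of the two forming and breaking bonds in the transition state's imaginary mode (342i cm-1): the largest share.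

Again reactant end, transition state, product end of the path: the labelled atoms' IAO charges, at B3LYP-D3(BJ)/def2-SVP, in e: C7 -0.13, -0.08, -0.05; C4 0.01, 0.12, 0.26; O9 -0.33, -0.42, -0.37; C1 -0.04, -0.15, -0.29; C5 -0.14, -0.16, -0.12; C6 -0.28, -0.23, -0.24.

C4 is the vinyl carbon bonded to the ether oxygen O9, and it ends as the carbon of the formyl group. C4 sits next to the O9-C1 bond, attached to its oxygen end. The computed charges show that among the labelled atoms C4 has become more positive by 0.11 e on the way to the transition state, more than any other.

About half of the shift in charge on the labelled atoms is done by the transition state.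

For the passage of the allyl group from O9 to C7 the calculation finds a barrier in electronic energy above the reactant at its lowest located minimum at ωB97M-V/def2-TZVP//B3LYP-D3(BJ)/def2-SVP in the gas phase that comes to 34.9 kcal/mol.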